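Start with what is drawn. `C/[N:8]=[N+:2](\C)[N-:5]C(=O)C(F)(F)F` is an open chain of three nitrogens. N8 carries a methyl group. N2, in the middle, carries a methyl group and the formal plus charge. N5 carries the formal minus charge and a trifluoroacetyl group. The partner is `[CH:4]#[C:3]c1cccnc1`. C3 bears the pyridine ring. C4 is the terminal alkyne carbon and bears one hydrogen. So I have two nitrogen ends and two alkyne carbons, and each nitrogen end can meet either carbon.

That gives me a fork. I write path 1: `C/[N:8]=[N+:2](\C)[N-:5]C(=O)C(F)(F)F.c1cncc([C:3]#[CH:4])c1>>C[N:8]1[N:2](C)[N:5](C(=O)C(F)(F)F)[C:3](c2cccnc2)=[CH:4]1`. Here N8-C4 forms and N5-C3 forms. Now path 2: `C/[N:8]=[N+:2](\C)[N-:5]C(=O)C(F)(F)F.c1cncc([C:3]#[CH:4])c1>>C[N:8]1[N:2](C)[N:5](C(=O)C(F)(F)F)[CH:4]=[C:3]1c1cccnc1`. Here N8-C3 forms and N5-C4 forms. Both paths make two new bonds. Both close a five-membered ring of N8, N2, N5, C3 and C4. Both turn the C3-C4 triple bond into a double bond, and N8-N2 drops to a single bond. The difference is where the groups land. On path 1, N5 with its trifluoroacetyl group is bonded to C3 with its pyridine ring. On path 2, N5 is bonded to C4 with its hydrogen, and the pyridine-bearing C3 is bonded to N8.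

What would one expect from these structures alone? The forecaster reasoned that the trifluoroacetyl group would pull negative charge onto its oxygen. It reasoned that N8 would then be the more nucleophilic end and N5 the more electrophilic one, but this is probably mistaken: the anionic N5 is more likely the nucleophilic end and N8 the electrophilic one. The forecaster thought that the pyridine ring would polarize the triple bond. It expected C4 to be the more electrophilic carbon. On these premises, the forecaster reasoned that N8 meeting C4 and N5 meeting C3 would be the better electronic match. The forecaster argued that the trifluoroacetyl group next to the pyridine ring would count against this pairing. It judged that the matching would outweigh that cost. The forecaster expected that path 1 would have the lower barrier. It guessed a size for the gap between the two barriers.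

Unless something else is named, an energy here is an electronic energy at ωB97M-V/def2-TZVP on geometries from B3LYP-D3(BJ)/def2-SVP in the gas phase, and a barrier is counted from the separated molecules. The blind forecast that path 1 would have the lower barrier does not hold: the barrier in electronic energy above the separated molecules at ωB97M-V/def2-TZVP//B3LYP-D3(BJ)/def2-SVP in the gas phase on path 1, 12.8 kcal/mol, is higher than that on path 2, 11.5 kcal/mol. As for the size of the gap, the blind forecast of 1.5 kcal/mol for the gap by which path 1 would lie below the other, both barriers taken in electronic energy above the separated molecules at ωB97M-V/def2-TZVP//B3LYP-D3(BJ)/def2-SVP in the gas phase, came out 2.8 kcal/mol too large.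

I go to the saddle points and ask how far the new bonds have come. The bond orders are of Wiberg's kind, in the IAO basis and the charges are IAO charges, at B3LYP-D3(BJ)/def2-SVP. On path 1, N8-C4 has made 38% of its change in bond order at the transition state of path 1, and N5-C3 has made 22% of its change in bond order. On path 2, N8-C3 has made 26% of its change in bond order at the transition state of path 2, and N5-C4 has made 36% of its change in bond order. The transition state is early in both paths.

Now I commit to a verdict. Path 2 is favoured over path 1, of the paths computed, and the barrier in electronic energy above the separated molecules at ωB97M-V/def2-TZVP//B3LYP-D3(BJ)/def2-SVP in the gas phase of path 2 lies 1.3 kcal/mol below that of path 1. The levels tried divide on this verdict. I check the level of the geometries. The barrier in electronic energy above the separated molecules at B3LYP-D3(BJ)/def2-SVP in the gas phase on path 1, 4.9 kcal/mol, and that on path 2, 4.9 kcal/mol, are about the same.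

Next I compare the atoms at the two saddle points. I begin with N5. The charge on N5 at the transition state of path 2, -0.23 e, is more positive than that at the transition state of path 1, -0.27 e. For N8 I read -0.17 e on N8 at the transition state of path 1 against -0.19 e on N8 at the transition state of path 2. For C4 I have -0.19 e on C4 at the transition state of path 1 against -0.15 e on C4 at the transition state of path 2. For C3 I have -0.02 e on C3 at the transition state of path 1 against -0.05 e on C3 at the transition state of path 2.

That leaves the products, `CN1C=C(c2cccnc2)N(C(=O)C(F)(F)F)N1C` and `CN1C(c2cccnc2)=CN(C(=O)C(F)(F)F)N1C`. The reaction energy in electronic energy between the separate, relaxed molecules of the two sides at ωB97M-V/def2-TZVP//B3LYP-D3(BJ)/def2-SVP in the gas phase on path 1, -61.2 kcal/mol, and that on path 2, -62.1 kcal/mol, are about the same.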